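Question: which bonds change between the two sides of the step below, and where does that step stand in its class?

In `Cl[C:6]#[N+:7][O-:5].CC(C)(C)[C:2](c1ncco1)=[S:3]>>CC(C)(C)[C@:2]1(c2ncco2)[O:5][N:7]=[C:6](Cl)[S:3]1`, a chlorine atom sits on C6, and C2 carries a tert-butyl group and an oxazole ring, attached through the ring carbon between that ring's nitrogen and oxygen.

The step drawn here, read from left to right, is a 1,3-dipolar cycloaddition of a nitrile oxide to a thiocarbonyl group.

The left side holds two molecules. In `[O-:5][N+:7]#[C:6]Cl`, C6 is joined by a triple bond to N7, which carries a formal positive charge and is bonded to O5, which carries a formal negative charge. In `CC(C)(C)[C:2](=[S:3])c1ncco1`, C2 is joined by a double bond to S3.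

The right side holds one neutral molecule, `CC(C)(C)[C@:2]1(c2ncco2)[O:5][N:7]=[C:6](Cl)[S:3]1`, with a new ring of five atoms in the sequence C2, O5, N7, C6, S3. The nitrile oxide supplies three of these ring atoms, O5, N7 and C6, and the thiocarbonyl group supplies two, C2 and S3.

C6-S3 and O5-C2 are the two new bonds. C6-N7 drops to a double bond, and S3-C2 drops to a single bond. No atom leaves its partner, and both formal charges are gone. On the product side, C2 has four different substituents, O5, S3, the tert-butyl group and the oxazole ring, and the drawing fixes its configuration.

One set of geometries, optimised at B3LYP-D3(BJ)/def2-SVP, serves both levels; a reaction energy is the difference between the separate, relaxed molecules of the two sides; electronic energies in the gas phase are used throughout.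

At B3LYP-D3(BJ)/def2-SVP this step's reaction energy is -45.6 kcal/mol; at ωB97M-V/def2-TZVP it is -54.8 kcal/mol: the reaction energy shifts by -9.2 kcal/mol.

Among the 71 steps counted for this class, the shift has a median of -7.5 kcal/mol, eight of ten from -9.4 kcal/mol to -6.5 kcal/mol; this step is among those counted and lies inside that span.

With a further step of this class in hand, its reaction energy at B3LYP-D3(BJ)/def2-SVP less 7.5 kcal/mol stands for the one at ωB97M-V/def2-TZVP, allowing 1.9 kcal/mol, that span's farthest reach from its median; the margin is on the shift between the two levels alone, not on how accurate either level is.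

For this step the rule yields -45.6 kcal/mol less 7.5 kcal/mol, that is -53.1 kcal/mol; the value computed at ωB97M-V/def2-TZVP is -54.8 kcal/mol, 1.7 kcal/mol away, inside the margin.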